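Student: How high is the barrier for this hydrogen shift, and what do people mean when they quote several numbers for one barrier?

Tutor: Start with the drawing: `C[C:7](=[O:3])/[CH:4]=[C:8](/c1ccc(C(F)(F)F)cc1)[CH3:6]>>C/[C:7]([OH:3])=[CH:4]/[C:8](c1ccc(C(F)(F)F)cc1)=[CH2:6]`. On one side of the chain, C8 carries an aryl ring with a trifluoromethyl group on it, and also the methyl carbon C6, which holds H6. C8 is double-bonded to C4, and C4 is joined to the carbonyl carbon C7. C7 carries O3 and another methyl group. As drawn, H6-O3 forms and H6-C6 breaks. C6-C8 rises to a double bond and C4-C7 rises to a double bond, while C8-C4 drops to a single bond and C7-O3 drops to a single bond.

As drawn, from left to right, this step is a [1,5] sigmatropic shift of hydrogen from a methyl group, cis to the carbonyl group, to the oxygen of an enone or enal, giving a dienol.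

What would one expect from these structures, with no number yet in hand? The forecaster reasoned that the hydrogen must cross between a carbon and an oxygen held apart, and that the carbonyl pi bond would be partly lost while the new carbon-carbon pi bond was still forming. The forecaster argued that the oxygen would be a good acceptor of the hydrogen, which should ease the transfer. It expected the remote trifluoromethyl group to add a small amount to the barrier. For the end of the step, the forecaster reasoned that a dienol should be less stable than its conjugated ketone, since a carbon-oxygen double bond would be worth more than a carbon-carbon one. It expected conjugation of the diene with the aryl ring to pay back part of that cost, so the step should still be uphill.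

Now your question about the numbers. One saddle point can be quoted as several barriers, all correct, so the convention has to come first. The level is ωB97M-V/def2-TZVP//B3LYP-D3(BJ)/def2-SVP in the gas phase and the energies are given in electronic energy, unless something else is named; a barrier is counted from the reactant at its lowest located minimum. The calculation arrives at a barrier in electronic energy above the reactant at its lowest located minimum at ωB97M-V/def2-TZVP//B3LYP-D3(BJ)/def2-SVP in the gas phase that comes to 28.9 kcal/mol. On the height of this climb, the blind forecast of 33.0 kcal/mol for the barrier in electronic energy above the reactant at its lowest located minimum at ωB97M-V/def2-TZVP//B3LYP-D3(BJ)/def2-SVP in the gas phase came out 4.1 kcal/mol too high.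

The next thing to vary is the level of theory, on the same geometries. With the saddle point and the minima on both sides kept as optimised at B3LYP-D3(BJ)/def2-SVP, the barrier in electronic energy above the reactant at its lowest located minimum in the gas phase comes to 26.3 kcal/mol at B3LYP-D3(BJ)/def2-SVP, 29.8 kcal/mol at B3LYP-D3(BJ)/6-31G(d), 25.1 kcal/mol at PBE0-D3(BJ)/def2-TZVP and 28.9 kcal/mol at ωB97M-V/def2-TZVP. Set against the level on which the geometries were optimised, going from B3LYP-D3(BJ)/def2-SVP to B3LYP-D3(BJ)/6-31G(d)//B3LYP-D3(BJ)/def2-SVP, in electronic energy in the gas phase, raises the barrier, counted from the reactant at its lowest located minimum, by 3.5 kcal/mol. In the same way, going from B3LYP-D3(BJ)/def2-SVP to PBE0-D3(BJ)/def2-TZVP//B3LYP-D3(BJ)/def2-SVP, in electronic energy in the gas phase, lowers the barrier, counted from the reactant at its lowest located minimum, by 1.2 kcal/mol.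

The last thing varied is the surrounding medium, treated as a continuum. Going from the gas phase to a conductor-like polarizable continuum model of acetonitrile at B3LYP-D3(BJ)/def2-SVP, in electronic energy, raises the barrier, counted from the reactant at its lowest located minimum, by 1.5 kcal/mol. Next to that, going from the gas phase to the SMD (solvation model based on density) continuum model of acetonitrile at B3LYP-D3(BJ)/def2-SVP, in electronic energy, raises the barrier, counted from the reactant at its lowest located minimum, by 1.3 kcal/mol. For a second solvent, going from the gas phase to a conductor-like polarizable continuum model of toluene at B3LYP-D3(BJ)/def2-SVP, in electronic energy, moves the barrier, counted from the reactant at its lowest located minimum, by 0.8 kcal/mol, which counts as about the same. With its other model, going from the gas phase to the SMD (solvation model based on density) continuum model of toluene at B3LYP-D3(BJ)/def2-SVP, in electronic energy, moves the barrier, counted from the reactant at its lowest located minimum, by 0.7 kcal/mol, which counts as about the same.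

That leaves where the step leads. The path ends with an 8.7 kcal/mol reaction energy in electronic energy between the minima at the two ends of the path at ωB97M-V/def2-TZVP//B3LYP-D3(BJ)/def2-SVP in the gas phase. The geometry's own level gives a 10.1 kcal/mol reaction energy in electronic energy between the minima at the two ends of the path at B3LYP-D3(BJ)/def2-SVP in the gas phase. The separated molecules show a 9.1 kcal/mol reaction energy in electronic energy between the separate, relaxed molecules of the two sides at ωB97M-V/def2-TZVP//B3LYP-D3(BJ)/def2-SVP in the gas phase. The blind forecast of 10.0 kcal/mol for the reaction energy in electronic energy between the separate, relaxed molecules of the two sides at ωB97M-V/def2-TZVP//B3LYP-D3(BJ)/def2-SVP in the gas phase came out 0.9 kcal/mol too high, which counts as a hit.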